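Student: How far apart are the barriers that two kinds of calculation give for this step, and what do I allow for on a next step of its class?

Tutor: Begin with the groups on the reacting atoms, as drawn in `C[C:7](=O)[CH:3](C)/[CH:9]=[N:6]/C(N)=O>>C[C:7](=O)[N:6](C(N)=O)/[CH:9]=[CH:3]\C`. The steps of its class are taken from two public data sets and computed anew: those in which the same pattern of bonds between the same elements forms, breaks and changes in order. C7 is the carbonyl carbon of an acetyl group: it carries its oxygen by a double bond, a methyl group by a single bond, and its remaining bond runs to C3. C3 is a saturated carbon with one hydrogen and a methyl group of its own, and it stands between C7 and C9. C9 carries one hydrogen and is joined to N6 by a double bond, and this makes the reactant an imine. N6 carries a carbamoyl group, a carbonyl carbon that bears an amino group. The four reacting atoms therefore lie in an open chain, C7, C3, C9, N6, with the acetyl carbon at one end and the imine nitrogen at the other.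

The step has one reactant and one product, and no other molecule takes part. C7-N6 forms and C3-C7 breaks: the acetyl group leaves C3 and comes to rest on N6. C3-C9 rises to a double bond, and C9-N6 drops to a single bond. At the saddle point, C3, C9, N6 and C7 form a ring of four atoms. The hydrogens on C3 and C9 stay where they are. In the product, N6 bears the acetyl group, the carbamoyl group and C9, and the new double bond between C9 and C3 is drawn with N6 and the methyl group of C3 on the same side.

The geometries come from B3LYP-D3(BJ)/def2-SVP; the barriers, electronic energies in the gas phase, count from the minimum at the reactant end of the path. Between M06-2X/def2-TZVP and ωB97M-V/def2-TZVP this step's barrier moves by +0.5 kcal/mol: from 45.4 kcal/mol to 45.9 kcal/mol. Over 282 steps of the class, computed alike, that change has a median of -0.1 kcal/mol; its middle eight tenths run from -0.8 kcal/mol to +1.0 kcal/mol: this step lies inside that span. The class's median move, -0.1 kcal/mol, is small: what counts on a next step of this class computed alike is the allowance: the barrier at M06-2X/def2-TZVP with the median added came within 1.1 kcal/mol of the barrier at ωB97M-V/def2-TZVP in eight of ten or more of these steps. On this step itself 45.4 kcal/mol with the median added gives 45.3 kcal/mol, 0.6 kcal/mol from the 45.9 kcal/mol at ωB97M-V/def2-TZVP: within that allowance; without the median added the miss is 0.5 kcal/mol; this step is one of the 282 steps counted.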